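`[H]/N=[C:3](\[C:4](N)=[CH:1]/N)[NH:8]N`

The question is how high the barrier of the ring closure below stands, and what margin belongs on a further step of its class. Amino groups sit on both carbons of the double bond, C1 and C4, and on N8, the nitrogen of the new bond, in the step as drawn: `[H]/N=[C:3](\[C:4](N)=[CH:1]/N)[NH:8]N>>[H]/N=[C:3]1\[C-:4](N)[C@H:1](N)[N@@H+:8]1N`. This step is classed by the bonds that change in it: a carbon-nitrogen bond forms and a carbon-carbon double bond becomes a single bond; the other members are steps that start from one molecule, taken from a public data set and computed anew, that share this pattern. The sorting looks at the changing bonds and at which of them share an atom, at nothing beyond in the molecule; the members hold up to 10 non-hydrogen atoms.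

The reactant is one open-chain molecule, neutral as drawn, and its backbone runs C1, C4, C3, N8. C1 stands at one end of that backbone and carries one hydrogen beside its amino group. C3 lies between C4 and N8 and carries an imino group. N8 stands at the other end and carries one hydrogen beside its amino group. In the step N8-C1 forms, joining the two ends, and C4-C1 drops to a single bond. The product is a four-membered ring of three carbons and one nitrogen, with two formal charges of opposite sign and no net charge. C1 now bears N8, C4, its hydrogen and its amino group. N8 now bears the formal positive charge and four substituents, and C4 bears the formal negative charge.

The two barriers are taken from the minimum at the reactant end of the path; one level serves throughout, B3LYP-D3(BJ)/def2-SVP in the gas phase, for geometries and harmonic frequencies too; in this class one molecule passes through the saddle point. Vibrations keep half a quantum each even at absolute zero: the zero-point energy; its change on the way to the saddle point goes into the barrier. -2.0 kcal/mol: that is the correction of this step, whose barrier is 54.3 kcal/mol in electronic energy and 52.3 kcal/mol with zero-point energy. Over 77 counted steps of the class: a median correction of -2.0 kcal/mol, -2.7 kcal/mol to -1.3 kcal/mol for four in five; this step's correction lies inside that range. A margin of 0.7 kcal/mol around the electronic barrier less 2.0 kcal/mol took in at least four in five of these steps: keep it for a further step. Applied here the rule yields 52.3 kcal/mol, the calculation 52.3 kcal/mol; that leaves 0.0 kcal/mol, which is inside the margin.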